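`[O-:5][c:2]1c(CCC)cc(C(N2CC=CC2)=O)cc1C#N.[CH3:4][Br:7]`

Two bonds concern you in this case, O5-C4 and C4-Br7, and here they stand in the reaction as drawn: `[O-:5][c:2]1c(CCC)cc(C(N2CC=CC2)=O)cc1C#N.[CH3:4][Br:7]>>CCCc1cc(cc([c:2]1[O:5][CH3:4])C#N)C(=O)N1CC=CC1.[Br-:7]`. Read it forward. On the left, O5 bears the negative charge and is bonded to ring carbon C2, and C4 is the methyl carbon bonded to Br7. On the right, O5-C4 forms, C4-Br7 breaks, and Br7 is a bromide anion. The change drawn is a displacement of halide from an alkyl halide by an aryloxide. Now, how high is the barrier of this step? And which number do you mean when you say the barrier, given that one saddle point can be quoted in several ways? Which kind of energy do you take, and from where do you count?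

You need a convention first: energies are gas-phase electronic energy, counted from the separated molecules, unless noted. Both geometries and energies rest on a neural network potential, OrbMol v2. What does that convention give you? This step has a barrier of 9.2 kcal/mol above the isolated molecules, in electronic energy. A single starting conformer underlies the barrier.

Now leave the bare electronic energy behind. Which kind of energy comes next? Free energy, with low modes treated after Grimme. In that treatment each vibration's entropy lies between that of a harmonic oscillator and that of a free rotor, the softer the vibration, the closer to the rotor, while zero-point energy and enthalpy stay harmonic. What happens to the number? On the scale of free energy (298 K and 1 atm, Grimme's treatment of low modes), the barrier from the separated molecules stands 12.3 kcal/mol higher than in electronic energy. The step now has a barrier of 21.5 kcal/mol above the separate molecules, in free energy.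

And from where do you count? Two partners offer you two zeros, the separate molecules and the pair that they form. The electronic barrier is 9.3 kcal/mol higher from the two partners' complex than from the isolated molecules. The saddle point then has a barrier of 18.5 kcal/mol above the two partners' complex, in electronic energy. Beside it stands a barrier of 20.1 kcal/mol above the complex of the two partners, in free energy. The potential stands in for ωB97M-V with def2-TZVPD.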